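`CS[C:6](=[S:2])[O:1][C@@H:9](C(C)=O)[CH2:8]c1ccccc1`

The oxygen O1 links C9 to C6, and C6 also carries the thiocarbonyl sulfur S2 and a methylthio group. C9 bears an acetyl group. Its neighbour C8 bears a phenyl ring and the hydrogen H8. The step as drawn is `CS[C:6](=[S:2])[O:1][C@@H:9](C(C)=O)[CH2:8]c1ccccc1>>CS[C:6]([SH:2])=[O:1].CC(=O)/[CH:9]=[CH:8]/c1ccccc1`. As drawn, from left to right, this step is a Chugaev elimination. H8 has to pass from C8 to S2: H8-S2 forms, and H8-C8 and C9-O1 break. In the drawn structures, C8-C9 rises to a double bond, O1-C6 rises to a double bond, and C6-S2 drops to a single bond. At the transition state the reacting atoms C6, S2, H8, C8, C9 and O1 form a ring of six atoms.

The forecaster reasoned that these six atoms would rearrange through one transition state and that no intermediate would form. It reasoned that the hydrogen on C8 would be acidic and that sulfur would be a good acceptor, so H8-S2 should form before C9-O1 breaks. The forecaster expected a central transition state, with the hydrogen transfer somewhat late and the carbon-oxygen cleavage somewhat early. The forecaster reasoned that the benzylic hydrogen and the conjugation of the forming alkene should lower the barrier relative to a simple alkyl case.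

Unless something else is named, an energy here is an electronic energy at B3LYP-D3(BJ)/def2-SVP in the gas phase, and a barrier is counted from the minimum at the reactant end of the path. Bond orders are Wiberg bond orders in the IAO basis. Attention goes to H8, C8, S2, C9 and O1: 3% into the stretch of the path in which the bonds change, the electronic energy at B3LYP-D3(BJ)/def2-SVP in the gas phase stands at 20.0 kcal/mol above the minimum at the reactant end of the path; H8-S2 is 2.25 Å long (bond order 0.04), H8-C8 is 1.10 Å long (0.87), C9-O1 is 1.54 Å long (0.82).

Does the path run in one stage or in two? The blind forecast that the path would run in one stage holds: the path runs in one stage. Where does the transition state lie? The transition state comes at 50% of the stretch of the path in which the bonds change. As for the bonds at that point, the blind forecast that the transition state would be central holds: the three forming and breaking bonds have made 40% of their change in bond order at the transition state, on average: by that measure (under 40% early, over 60% late) it is central; where it lies on the way, in per cent of the stretch, is another measure.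

How high is the transition state? The calculation gives a barrier of 40.5 kcal/mol in electronic energy above the minimum at the reactant end of the path at ωB97M-V/def2-TZVP//B3LYP-D3(BJ)/def2-SVP in the gas phase. Beside it stands a barrier of 33.1 kcal/mol in electronic energy above the minimum at the reactant end of the path at B3LYP-D3(BJ)/def2-SVP in the gas phase. The blind forecast of 30.0 kcal/mol for the barrier in electronic energy above the minimum at the reactant end of the path at B3LYP-D3(BJ)/def2-SVP in the gas phase came out 3.1 kcal/mol too low.

Do the bonds change together or one after the other? The blind forecast that H8-S2 would change before C9-O1 along the path has the numbers leaning against it: they put C9-O1 ahead, though not by enough on every measure for a firm call. Bond by bond, C9-O1 reaches half of its change at 44% of the stretch of the path in which the bonds change, H8-C8 reaches half of its change at 59% of that stretch, and H8-S2 reaches half of its change at 61% of that stretch. In the saddle-point structure itself, C9-O1 is further along than H8-S2 at the transition state, and C9-O1 is further along than H8-C8 at the transition state.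

Look again at H8, S2, C8, C9 and O1: 98% into the stretch of the path in which the bonds change, the electronic energy at B3LYP-D3(BJ)/def2-SVP in the gas phase stands at 12.7 kcal/mol above the minimum at the reactant end of the path; H8-S2 is 1.35 Å long (bond order 0.91), H8-C8 is 1.96 Å long (0.05), C9-O1 is 2.34 Å long (0.04). At 98% of that stretch the path is not yet at its end: the energy there lies 17.0 kcal/mol above the minimum at the product end of the path. The calculation finds a reaction energy in electronic energy between the minima at the two ends of the path at B3LYP-D3(BJ)/def2-SVP in the gas phase that comes to -4.3 kcal/mol.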